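Which bonds have to be made and which broken, and between which labelled atoms, in `C1C[N+:5]([O-:9])=[CH:1]C1.CCC[C:7]#[N:3]>>CCC[C:7]1=[N:3][C@@H:1]2CCC[N:5]2[O:9]1`?

As drawn, from left to right, this step is a 1,3-dipolar cycloaddition of a nitrone to a nitrile.

C1-N3 and O9-C7 are the two bonds to make, and both are new on the product side. No pair of atoms joined on the left comes apart. C1-N5 drops to a single bond, and N3-C7, a triple bond on the left, is a double bond on the right.

What are the two molecules on the left? The nitrone `[O-:9][N+:5]1=[CH:1]CCC1` is a five-membered ring of four carbons and N5, with C1 doubly bonded to N5 and O9 attached to N5. N5 carries a formal positive charge and O9 a formal negative one. The nitrile `CCC[C:7]#[N:3]` is a chain of four carbons ending in N3.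

What stands on the right? The one product `CCC[C:7]1=[N:3][C@@H:1]2CCC[N:5]2[O:9]1` has no formal charge on N5 or O9. It holds two five-membered rings that share C1-N5: the new ring of C1, N3, C7, O9 and N5, and the ring brought in by the nitrone.

What sits at the reacting atoms? C1 bears one hydrogen and a ring methylene, and it is a stereocentre in the product. C7 bears a propyl group. N5 bears a ring methylene, and N3 and O9 bear no substituent.

Each reaction energy is taken between the separate, relaxed molecules of the two sides; one set of geometries, optimised at B3LYP-D3(BJ)/def2-SVP, serves both levels; all energies are electronic energies in the gas phase. From B3LYP/def2-SVP to B3LYP-D3(BJ)/def2-SVP this step's reaction energy goes from -20.3 kcal/mol to -26.6 kcal/mol: a shift of -6.3 kcal/mol. Among the 67 steps counted for this class, the median shift is -5.8 kcal/mol and eight of ten fall between -6.9 kcal/mol and -4.8 kcal/mol; this step, one of those counted, lies inside that span. As to a further step of the class, the class's rule gives its reaction energy at B3LYP-D3(BJ)/def2-SVP as the one at B3LYP/def2-SVP less 5.8 kcal/mol, give or take 1.1 kcal/mol, as far as that span reaches from the median; such a margin covers the move from one level to the other and says nothing of the error left at the second. For this step the rule yields -20.3 kcal/mol less 5.8 kcal/mol, that is -26.1 kcal/mol; the calculation at B3LYP-D3(BJ)/def2-SVP has -26.6 kcal/mol, 0.5 kcal/mol away, inside the margin.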